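The first reaction is `C[C:4](N)=[O:12].CC=[CH2:3]>>C/C=[CH:3]\[C:4](C)(N)[OH:12]`, and the second reaction is `O=[CH:2][CH2:11]O.C[C:8](O)=[O:5]>>C[C@@:8](O)([O:5][CH:2]=O)[CH2:11]O`. Each drawing takes two neutral molecules to a single product, and neither side of either drawing holds a ring or a formal charge.

The first reaction starts from acetamide, `C[C:4](N)=[O:12]`, and propene, `CC=[CH2:3]`. Acetamide carries a methyl group and an amino group on its carbonyl carbon C4, and its carbonyl oxygen is O12. Propene is a three-carbon alkene: a methyl group stands at one end of the double bond, and the other end is the terminal carbon C3, which bears two hydrogens, one of them named H3. Every atom of both partners reappears in the product, and four bonds change. C4-C3 forms between the carbonyl carbon and the alkene end. O12-H3 forms on the carbonyl oxygen, which ends as a hydroxyl group. C3-H3 breaks at the alkene end. C4-O12 drops to a single bond. At the transition state the reacting atoms C4, O12, H3 and C3 form a ring of four atoms. C4 goes in with three neighbours and comes out with four: its methyl group, its amino group, the hydroxyl oxygen O12 and the alkene carbon C3. The double bond of propene remains in the product, between C3 and its old neighbour, and the drawing gives it as cis, with the methyl group and C4 on one side. What is there at the end that was absent at the start is a single carbon bearing an amino group and a hydroxyl group, joined directly to an alkene. Counted off the drawing, acetamide holds five bonds to hydrogen and propene six; the product holds eleven, with H3 now on oxygen in place of carbon. Each barrier is counted from the separated molecules; all stand at ωB97M-V/def2-TZVP on geometries from B3LYP-D3(BJ)/def2-SVP in the gas phase. Zero-point and thermal terms come from a frequency calculation at B3LYP-D3(BJ)/def2-SVP, at 298.15 K. For the first reaction, in kcal/mol: 75.0 in electronic energy, 73.3 with zero-point energy, 72.6 as an enthalpy, 86.0 as a free energy (harmonic, 1 atm), 83.9 as a free energy (low modes after Grimme, 1 M).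

The second reaction starts from glycolaldehyde, `O=[CH:2][CH2:11]O`, and acetic acid, `C[C:8](O)=[O:5]`. Glycolaldehyde is a two-carbon chain: the aldehyde carbon C2, with its hydrogen and its doubly bonded oxygen, is joined to the methylene carbon C11, which bears a hydroxyl group. Acetic acid carries a methyl group and a hydroxyl group on its carboxyl carbon C8, and its carbonyl oxygen is O5. Here too every atom of both partners reappears in the product, and four bonds change. C11-C2 breaks, the one bond that links the two carbons of glycolaldehyde. C11-C8 forms and carries the hydroxymethyl group over to the carboxyl carbon. C2-O5 forms and attaches the aldehyde carbon, still with its hydrogen and its oxygen, to the carbonyl oxygen of the acid. C8-O5 drops to a single bond. At the transition state the reacting atoms C11, C8, O5 and C2 form a ring of four atoms. C8 goes in with three neighbours and comes out with four different ones: its methyl group, its hydroxyl group, the methylene carbon C11 and the ester oxygen O5. The drawing gives C8 a defined configuration. What is there at the end that was absent at the start is a formate ester, with C2 as its formyl carbon, on a carbon that still bears its own hydroxyl group. Glycolaldehyde holds four bonds to hydrogen and acetic acid four; the product holds eight, and each hydrogen stays on the atom that bore it at the start. For the second reaction, in kcal/mol: 76.0 in electronic energy, 76.6 with zero-point energy, 75.8 as an enthalpy, 89.8 as a free energy (harmonic, 1 atm), 87.8 as a free energy (low modes after Grimme, 1 M).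

Both drawings open a carbon-oxygen double bond of a carbonyl group, and in both a pair of atoms from the other molecule ends up on the two ends of that bond. In each the carbonyl carbon gains a carbon neighbour from the partner. From 1 atm to 1 M both free-energy barriers fall by 1.9 kcal/mol at 298.15 K (RT ln 24.46): in each reaction two molecules become one saddle point. What is left of the last step once the standard state is set aside, about -0.3 in the first reaction and about -0.1 kcal/mol in the second, is the low modes' treatment after Grimme.

The carbonyl group that opens belongs to an amide in the first reaction and to a carboxylic acid in the second reaction. The bond given up by the partner joins carbon to hydrogen in propene and carbon to carbon in glycolaldehyde. The atom that lands on the carbonyl oxygen is a hydrogen in the first reaction and an aldehyde carbon in the second reaction. Nitrogen appears in the first reaction alone, and the drawings hold seven heavy atoms in the first reaction and eight in the second reaction. The two drawings can now be laid side by side: in the first reaction a hydrogen is among the atoms whose bonds form or break, in the second reaction none is; both start from two molecules and end as one; the two are paired because their electronic barriers lie within 5.0 kcal/mol, their heavy atoms within three, they share no molecule and are not of one class. In electronic energy the two barriers lie within 1.0 kcal/mol of each other; in free energy (low modes after Grimme, 1 M) the second reaction's is the higher by 3.9 kcal/mol. Zero-point energy changes the first reaction's barrier less the second's by -2.3, the step to enthalpy by +0.1, the step to free energy by -0.6 and the last step by -0.1 kcal/mol: -2.9 kcal/mol in all, from -1.0 kcal/mol in electronic energy to -3.9 kcal/mol in free energy (low modes after Grimme, 1 M); a plus raises the first reaction's barrier against the second's. Of the four steps zero-point energy moves the gap most; among pairs of this kind (a hydrogen at the changing bonds in one reaction alone; both from two molecules to one) drawn as this one is, computed alike, in which one step leads at all, it is that step in 57 of every 100. With zero-point energy the first reaction's barrier changes by -1.7 and the second reaction's by +0.6 kcal/mol: the lower step, by 2.3 kcal/mol, is the first reaction's. C3-H3 is the bond from the terminal alkene carbon of propene to H3, and it lies in the ring of reacting atoms, between the alkene end and O12. The first reaction has eleven modes above 2,500 cm-1 in the two separate molecules and ten at the saddle point; the second has eight and eight; in both the first count equals the number of bonds to hydrogen atoms; C3-H3, the one bond to hydrogen that breaks in the first reaction, stands beside one such mode that is missing at its saddle point; the second reaction has no bond to hydrogen that breaks and keeps every such mode. Across the bonds to hydrogen of both drawings and everything else besides, the modes above 2,500 cm-1 move the first reaction's barrier by -5.0 and the second's by +0.6 kcal/mol: the first reaction's part is the lower by 5.6 kcal/mol; all other modes together move the first's by +3.3 and the second's by 0.0 kcal/mol. For propene with acetamide, set against glycolaldehyde with acetic acid, as in 67 of 100 pairs of this kind, the reaction with a hydrogen among the atoms whose bonds form or break has the lower zero-point step; this share is counted over all pairs of the kind, and asks only which zero-point step is the lower. The modes above 2,500 cm-1 are the stretches of the bonds to hydrogen; in the first reaction the hydrogen whose bond breaks has no such stretch at the saddle point, and that stretch's zero-point energy comes off the barrier; of the 5.6 kcal/mol that the modes above 2,500 cm-1 put between the two zero-point steps, all other modes together take back 3.3 kcal/mol.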